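`[CH:8]#[N+:2][CH2-:9].C[C:7]#[C:4]c1ccoc1`

What happens at C8-C4 and C9-C7 in `[CH:8]#[N+:2][CH2-:9].C[C:7]#[C:4]c1ccoc1>>C[C:7]1=[C:4](c2ccoc2)[CH:8]=[N:2][CH2:9]1`, and is any bond broken?

As drawn, from left to right, this step is a 1,3-dipolar cycloaddition of a nitrile ylide to an alkyne.

C8-C4 forms between the methine end of the ylide and the alkyne carbon bearing the furan ring, and C9-C7 forms between the methylene end of the ylide and the alkyne carbon bearing the methyl group. No bond breaks. C4-C7, a triple bond in the alkyne, is a double bond in the product, and the carbon-nitrogen triple bond of the ylide is a double bond in the product too.

Now look at each molecule. The ylide `[CH:8]#[N+:2][CH2-:9]` is a chain of three heavy atoms: C8 carries one hydrogen and is triply bonded to N2, and N2 is singly bonded to C9, which carries two hydrogens. N2 bears a formal positive charge and C9 a formal negative charge, while the product bears no formal charge. In the alkyne `C[C:7]#[C:4]c1ccoc1`, the furan ring is joined to C4 through a ring carbon that has no bond to the ring oxygen. The product `C[C:7]1=[C:4](c2ccoc2)[CH:8]=[N:2][CH2:9]1` holds a ring of five atoms, in the order C7, C4, C8, N2, C9.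

All barriers rest on electronic energies from B3LYP-D3(BJ)/def2-SVP; each barrier stands above the separated molecules; every structure stays as optimised in the gas phase; a solvent model changes the energy alone.

From the gas phase to a conductor-like polarizable continuum model of acetonitrile this step's barrier goes from 10.2 kcal/mol to 12.1 kcal/mol: the change of medium shifts the barrier by +1.9 kcal/mol.

With 305 steps of this class counted, the same change of medium shifts the barrier by +1.8 kcal/mol in the median, and by +1.1 kcal/mol to +2.6 kcal/mol in eight of ten; this step is one of the counted; it lies within that span.

Where a further step of this class comes in, the class's rule gives that step's barrier in the conductor-like model of acetonitrile as the one in the gas phase plus 1.8 kcal/mol; the margin that goes with the estimate is 0.8 kcal/mol, the span's greatest distance from the median; the margin speaks of the shift alone and leaves open whether the continuum model is right.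

On the present step 10.2 kcal/mol plus 1.8 kcal/mol comes out at 12.0 kcal/mol, and the calculation in the conductor-like model of acetonitrile has 12.1 kcal/mol, so that 0.1 kcal/mol lies between the two, inside the margin; without the 1.8 kcal/mol of the rule the gap is 1.9 kcal/mol.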